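The forecaster thought of a four-membered ring the moment it saw the structures. I start there too, with `O=[C:5](O)[C@@H:9](O)[CH2:1]O` in front of me. H1 sits on C1, the terminal carbon that also carries a hydroxyl group. C5 is the carboxyl carbon. C9 stands between them and bears its own hydroxyl group. The products are `O/[CH:1]=[CH:9]\O` and `O=[CH:5]O`. That fixes the bookkeeping. C5-H1 forms. C1-H1 breaks. C9-C5 breaks. C1, C9, C5 and H1 are the reacting atoms, and they close a ring of four at the transition state.

Now the forecaster's line of thought, kept short. The forecaster reasoned that a hydrogen bridging two carbons set at a sharp angle would find poor orbital overlap. It reasoned that a ring this small would lack the stabilisation open to a roomier pericyclic arrangement. The forecaster concluded that the barrier should be very high. The hydroxyl groups on C1 and C9 were expected to help the developing double bond somewhat through their lone pairs. The carbonyl oxygen was expected to make C5 somewhat receptive to the hydrogen. The forecaster judged that neither effect would alter the character of the four-centre geometry. For the geometry, the forecaster pictured the hydrogen roughly midway between its two carbons. The new bond to C5 should then be somewhat stretched beyond an ordinary carbon-hydrogen bond. The bond from C9 to C5 was expected to be considerably stretched. The forecaster assumed that both changes would be about equally far through, and it reasoned that the transition state would therefore be central.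

I move on to the optimised saddle point. I take the hydrogen's new bond as my opening question. How close has H1 come to C5? The saddle point shows C5-H1 measuring 1.22 Å at the transition state. The forecast of 1.45 Å for C5-H1 is 0.23 Å longer than the calculated value. For reference, the finished formic acid has C5-H1 measuring 1.11 Å at the product end of the path.

Next I ask what H1 has left. In the starting acid I find C1-H1 measuring 1.11 Å at the reactant end of the path. At the saddle point, C1-H1 at the transition state, 1.91 Å, is longer than C5-H1, 1.22 Å. So the hydrogen sits nearer to C5 than the forecaster's guess of roughly midway had placed it.

Then the carbon-carbon bond. The starting geometry has C9-C5 measuring 1.52 Å at the reactant end of the path. The saddle point geometry has C9-C5 measuring 1.59 Å at the transition state. On this carbon-carbon distance, the forecast of 2.05 Å for C9-C5 is 0.46 Å longer than the calculated value.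

Lengths are one reading. Bond orders are another, and I need a convention for them: by bond order is meant the Wiberg bond order in the IAO basis, by charge the IAO charge, at B3LYP-D3(BJ)/def2-SVP. With that settled, C5-H1 has made 79% of its change in bond order at the transition state. Likewise, C1-H1 has made 85% of its change in bond order. For the third bond, C9-C5 has made 13% of its change in bond order. The direct comparison is that the bond order of C9-C5 at the transition state, 0.82, is larger than that of C1-H1, 0.14. Contrary to the forecaster's guess of about equal progress, the hydrogen transfer is further through than the carbon-carbon cleavage.

What moves at the saddle point? The structure has a single imaginary frequency of 840i cm-1. Within that mode, C1-H1 makes up 72% of the stretching of the three forming and breaking bonds in the imaginary mode, and C9-C5 makes up 7% of the stretching of the three forming and breaking bonds in the imaginary mode.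

I check the sequence along the path. Along the path C1-H1 and C5-H1 change together. Along the path C9-C5 lags behind C1-H1. Also, the path runs in one stage.

Where on the path does the saddle point stand? On average the three forming and breaking bonds stand at 59% of their change in bond order at the transition state. As to its position, the blind forecast that the transition state would be central holds: the saddle point is central.

Only the energy is left. I commit to a convention: barriers are counted from the minimum at the reactant end of the path; unless something else is named they are given in electronic energy, in the gas phase, at ωB97M-V/def2-TZVP//B3LYP-D3(BJ)/def2-SVP. The products come out with a 21.0 kcal/mol reaction energy in electronic energy between the minima at the two ends of the path at ωB97M-V/def2-TZVP//B3LYP-D3(BJ)/def2-SVP in the gas phase. For the climb I look at two other functionals beforehand. One gives a barrier in electronic energy above the minimum at the reactant end of the path at B3LYP-D3(BJ)/def2-SVP in the gas phase that comes to 77.2 kcal/mol. Another gives a barrier in electronic energy above the minimum at the reactant end of the path at M06-2X/def2-TZVP//B3LYP-D3(BJ)/def2-SVP in the gas phase that comes to 83.0 kcal/mol. The reference calculation yields a barrier in electronic energy above the minimum at the reactant end of the path at ωB97M-V/def2-TZVP//B3LYP-D3(BJ)/def2-SVP in the gas phase that comes to 80.7 kcal/mol. The blind forecast of 76.0 kcal/mol for the barrier in electronic energy above the minimum at the reactant end of the path at ωB97M-V/def2-TZVP//B3LYP-D3(BJ)/def2-SVP in the gas phase lies 4.7 kcal/mol under the calculated value.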